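The ring of four reacting atoms at the saddle point of `C/[CH:9]=[N:3]\N.C[N:5](C)[C:1]#N>>C[CH:9]([C:1]#N)[N:3](N)[N:5](C)C` consists of C9, N3, N5 and C1. One reactant, `C/[CH:9]=[N:3]\N`, has C9 doubly bonded to N3; C9 carries a methyl group and N3 carries an amino group. The other reactant, `C[N:5](C)[C:1]#N`, has a cyano group whose carbon, C1, is bonded to N5, and N5 carries two methyl groups. Reading the two sides against each other, C1-C9 forms and N5-N3 forms. N5-C1 breaks, and C9-N3 drops to a single bond. In the product, `C[CH:9]([C:1]#N)[N:3](N)[N:5](C)C`, C9 carries the methyl group and the cyano group, while N3 carries the amino group and the dimethylamino group, which is attached through N5.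

The structures say which bonds change; the height of the saddle point above the separated molecules they leave open. The saddle point and the minima on both sides were optimised at B3LYP-D3(BJ)/def2-SVP in the gas phase. The levels B3LYP/def2-SVP, M06-2X/def2-TZVP and ωB97M-V/def2-TZVP are single points on those geometries. How high is the barrier of this step? How far does the number differ from one level to the next? What part of it belongs to the dispersion term? The answers concern this one saddle point, and they rank no level.

Unless something else is named, an energy here is an electronic energy at B3LYP-D3(BJ)/def2-SVP in the gas phase, and a barrier is counted from the separated molecules.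

The shifts come ahead of the barriers, beginning with the dispersion term on its own. At B3LYP-D3(BJ)/def2-SVP, in electronic energy, the D3(BJ) dispersion term lowers the barrier, counted from the separated molecules, by 7.7 kcal/mol. Next comes the move from the geometry's own level to a single point with another functional and another basis set. Going from B3LYP-D3(BJ)/def2-SVP to M06-2X/def2-TZVP//B3LYP-D3(BJ)/def2-SVP, in electronic energy in the gas phase, raises the barrier, counted from the separated molecules, by 10.4 kcal/mol. A further single point gives one more shift. Going from B3LYP-D3(BJ)/def2-SVP to ωB97M-V/def2-TZVP//B3LYP-D3(BJ)/def2-SVP, in electronic energy in the gas phase, raises the barrier, counted from the separated molecules, by 7.9 kcal/mol.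

Now the barriers themselves, in the same order, with the geometry's own level at the head. The barrier in electronic energy above the separated molecules in the gas phase, always with the saddle point and the minima on both sides as optimised at B3LYP-D3(BJ)/def2-SVP, comes to 53.0 kcal/mol at B3LYP-D3(BJ)/def2-SVP, 60.7 kcal/mol at B3LYP/def2-SVP, 63.4 kcal/mol at M06-2X/def2-TZVP and 60.9 kcal/mol at ωB97M-V/def2-TZVP.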